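The bonds that have to be made and broken in this case are named by the atom labels of the reaction as drawn: `C=C/[CH:5]=[N+:8](/C)[O-:9].C[C:7]([N+](=O)[O-])=[CH2:2]>>C=C[C@H:5]1[N:8](C)[O:9][C@@:7](C)([N+](=O)[O-])[CH2:2]1`. The step drawn here, read from left to right, is a 1,3-dipolar cycloaddition of a nitrone to an alkene.

C5-C2 and O9-C7 are the two new bonds, and each joins an atom of one molecule to an atom of the other. C5-N8, the double bond of the nitrone, drops to a single bond, and C2-C7, the double bond of the alkene, drops to a single bond. On the left stand two separate molecules. The nitrone has C5 as its carbon end, bearing one hydrogen and a vinyl group; N8 carries a methyl group and a formal positive charge, and O9 carries a formal negative charge. The alkene has a methylene end, C2, and at its other end C7, which carries a methyl group and a nitro group. On the right stands one molecule, built on a saturated five-membered ring that runs C5, N8, O9, C7, C2 and back to C5. N8 and O9 bear no formal charge in this ring. C5 and C7 are stereocentres in the product, each drawn with a defined configuration.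

The comparison is of electronic energies in the gas phase; by reaction energy is meant the difference between the separate, relaxed molecules of the two sides; one set of geometries, optimised at B3LYP-D3(BJ)/def2-SVP, serves both levels. At M06-2X/def2-TZVP this step's reaction energy is -32.8 kcal/mol; at ωB97M-V/def2-TZVP it is -35.9 kcal/mol, a shift of -3.1 kcal/mol. In this class, with 482 steps counted, shifts run from -2.5 kcal/mol to -0.8 kcal/mol in eight cases of ten, with a median of -1.6 kcal/mol; this step, one of those counted, lies under that span. As to a further step of the class, the class's rule gives its reaction energy at ωB97M-V/def2-TZVP as the one at M06-2X/def2-TZVP less 1.6 kcal/mol, usually to within 0.9 kcal/mol, as far as that span reaches from the median; that margin is on the change of level alone. Applied to this step, the rule turns -32.8 kcal/mol into -34.4 kcal/mol (less 1.6 kcal/mol), against -35.9 kcal/mol at ωB97M-V/def2-TZVP, a gap of 1.5 kcal/mol, outside the margin.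

How often such an estimate holds was counted on some computed cases of the class; for further cases it may hold less often.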